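`COC(=O)[C@H:8]([F:7])[CH2:9][SiH3:2]`

The bonds that have to be made and broken all run among the atoms Si2, F7, C8 and C9 of the reaction `COC(=O)[C@H:8]([F:7])[CH2:9][SiH3:2]>>COC(=O)[CH:8]=[CH2:9].[F:7][SiH3:2]`. As drawn, from left to right, this step is a four-centre beta-elimination of a 2-substituted ethylsilane. The left side holds one molecule, a methyl ester whose carbon chain runs from the carbonyl carbon through C8 to C9. C8 is a stereocentre, drawn in one configuration, and carries F7, one hydrogen and the ester group. C9 is a methylene carbon that carries the silyl group through Si2. F7 and Si2 are attached to neighbouring carbons, with no bond between them. The right side holds two molecules: methyl acrylate, with C8 and C9 as its alkene carbons, and fluorosilane, in which Si2 carries F7 and three hydrogens. New on the product side is Si2-F7. Gone are Si2-C9, the link of silicon to the carbon chain, and C8-F7, the link of fluorine to that chain. C9-C8, drawn single on the left, rises to a double bond. The stereocentre at C8 has no counterpart on the right, as methyl acrylate has none. In this class one molecule becomes two; geometries, harmonic frequencies and energies are all computed at B3LYP-D3(BJ)/def2-SVP in the gas phase; both reaction energies are taken between the separate, relaxed molecules of the two sides, the reactant side's energy being taken off the product side's; 298.15 K, every species an ideal gas at 1 atm. A correction of -12.9 kcal/mol leads from this step's reaction energy of -11.1 kcal/mol in electronic energy to -24.0 kcal/mol in free energy. -11.2 kcal/mol is the entropy term by itself: splitting one molecule into two trades vibration for translation and rotation; zero-point energy and thermal enthalpy make up the other -1.7 kcal/mol of the correction. Class aside, over 8,144 computed steps in which one molecule becomes two, none larger than 24 non-hydrogen atoms, the corrections centre on a median of -15.1 kcal/mol, with four in five between -17.1 kcal/mol and -13.3 kcal/mol; a step of an unknown class can go by this: take 15.1 kcal/mol off its electronic reaction energy, give or take 2.0 kcal/mol. That margin comes from the steps counted, most of which lose a small molecule, and does not hold for every class: many steps that split a molecule take off about 18 kcal/mol. -13.3 kcal/mol is the median correction of 158 counted steps of this one class; four in five of them lie from -14.4 kcal/mol to -12.7 kcal/mol; this step's own correction lies inside that range. On a further step of the class the estimate of the reaction energy in free energy is its electronic reaction energy less 13.3 kcal/mol, give or take 1.1 kcal/mol, as far as that range reaches from the median; it is the correction's spread that the margin measures: how accurate the reaction energy is at this level is another matter. Worked on this step, the rule by the count of molecules gives -26.2 kcal/mol; computed: -24.0 kcal/mol; 2.2 kcal/mol apart, outside the count's margin of 2.0 kcal/mol. The class's rule yields -11.1 kcal/mol less 13.3 kcal/mol, that is -24.4 kcal/mol, and leaves 0.4 kcal/mol to the computed -24.0 kcal/mol: inside the class's margin of 1.1 kcal/mol; here the class's rule comes nearer.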